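Let us start with what is drawn. The reactant is `C[C:6]1=[C:1](C)C[N:4]=[C:2](N)N1`, a six-membered ring. C6 and C1 share a double bond, and each of them carries a methyl group. C6 is also bonded to the ring nitrogen that bears a hydrogen, and that nitrogen leads on to C2. C2 carries an amino group and is double-bonded to N4. N4 is joined through the ring methylene to C1. So the two double bonds sit across the ring from one another.

The product is `C[C:6]12N[C:2]1(N)[N:4]1C[C:1]12C`. C2-C6 forms and C1-N4 forms. C6-C1 drops to a single bond, and C2-N4 drops to a single bond. The reacting atoms then make up a ring of four atoms, and the methylene and the bridging nitrogen stay attached to it as they were in the reactant.

What would one expect from that alone? The forecaster reasoned that a thermal union of two double bonds of this kind would have no favourable orbital pathway. It reasoned that the polarity of the partners should be of no help, since the nucleophilic carbon of the enamine and the electrophilic carbon of the amidine would stay unjoined. The forecaster expected the cage to cost a great deal and the conjugation of both units to be lost, so it expected a very high barrier. The forecaster thought that all four atoms should be pyramidalised before either bond is real, so it expected a late transition state. On the sequence, the forecaster argued that C2 would be the most electron-poor centre and that the neighbouring nitrogen could stabilise developing character at C6, so it expected C2-C6 to change before C1-N4. It reasoned that C1-N4 should pair two electron-rich atoms and would lag. With one transition state and no intermediate, the forecaster expected a single continuous motion, one stage.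

Now we walk along the path. Two conventions come in here: energies are given in electronic energy at B3LYP-D3(BJ)/def2-SVP in the gas phase, unless something else is named, and a barrier is counted from the minimum at the reactant end of the path, and the bond orders are of Wiberg's kind, in the IAO basis.

We look at the two forming bonds side by side. The calculation gives a point where, 27% into the stretch of the path in which the bonds change, the electronic energy at B3LYP-D3(BJ)/def2-SVP in the gas phase stands at 92.8 kcal/mol above the minimum at the reactant end of the path; C2-C6 is 2.20 Å long (bond order 0.02), C1-N4 is 1.73 Å long (0.42).

What do the same two bonds look like at the top of the profile? The calculation finds that, 65% into that stretch the energy stands at 106.6 kcal/mol; C2-C6 is 1.93 Å long (bond order 0.46), C1-N4 is 1.52 Å long (0.85). That is the saddle point itself: the transition state comes at 65% of the stretch of the path in which the bonds change. On its position, the blind forecast that the transition state would be late holds: judged by how far the bond changes have come, the transition state is late.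

On the sequence of the two bonds, the forecast that C2-C6 would change before C1-N4 along the path does not hold: along the path C2-C6 lags behind C1-N4. The calculation puts figures on this: C1-N4 reaches half of its change at 30% of the stretch of the path in which the bonds change, while C2-C6 reaches half of its change at 66% of that stretch.

Does the profile show anything between its two ends besides this one summit? On that, the blind forecast that the path would run in one stage holds: the path runs in one stage.

That leaves the height. The calculation gives a 106.6 kcal/mol barrier in electronic energy above the minimum at the reactant end of the path at B3LYP-D3(BJ)/def2-SVP in the gas phase. On the same geometries it gives a 101.8 kcal/mol barrier in electronic energy above the minimum at the reactant end of the path at ωB97M-V/def2-TZVP//B3LYP-D3(BJ)/def2-SVP in the gas phase. As for the estimate, the blind forecast of 85.0 kcal/mol for the barrier in electronic energy above the minimum at the reactant end of the path at B3LYP-D3(BJ)/def2-SVP in the gas phase came out 21.6 kcal/mol too low.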